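`Br[C:4]#[N+:2][O-:6].COC[CH:8]=[CH2:1]`

The ring to hold in mind is the one at the saddle point: the reacting atoms C4, N2, O6, C1 and C8 form a ring of five atoms in the reaction `Br[C:4]#[N+:2][O-:6].COC[CH:8]=[CH2:1]>>COC[C@H:8]1[C:4](Br)=[N:2][O:6][CH2:1]1`. As drawn, from left to right, this step is a 1,3-dipolar cycloaddition of a nitrile oxide to an alkene.

Take the nitrile oxide piece by piece. Bromine sits on C4, C4 is triple-bonded to N2, and N2 is bonded to O6. N2 carries the formal plus charge and O6 the formal minus. Neither N2 nor O6 bears any substituent. The reacting unit is these three atoms, with C4 and O6 as its two ends.

Now the alkene, which is allyl methyl ether. C8 and C1 share the double bond. C1 is the bare methylene end, with two hydrogens. C8 carries one hydrogen and the methoxymethyl group, and none of the bonds in that group is on the list of changes.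

Pairing the ends as drawn: C4 goes with C8, the carbon bearing the group, and O6 goes with the methylene end C1. The opposite pairing, C4 with C1 and O6 with C8, is not the one drawn here. Two bonds form, C4-C8 and O6-C1. C4-N2 drops from a triple to a double bond, and C8-C1 drops to a single bond. O6-N2 is drawn as a single bond on both sides of the arrow. Nothing breaks off: every atom of the two molecules ends up in one product.

The product `COC[C@@H:8]1[CH2:1][O:6][N:2]=[C:4]1Br` holds a new five-membered ring, a dihydroisoxazole, and carries no formal charges. The bromine remains on C4, and C8 is now a stereocentre, drawn with one defined configuration.

Counted from the separated molecules; in this class two molecules meet at the saddle point; all at B3LYP-D3(BJ)/def2-SVP in the gas phase, the geometries and harmonic frequencies too. Vibrations keep half a quantum each even at absolute zero: the zero-point energy; its change on the way to the saddle point goes into the barrier. 5.9 kcal/mol in electronic energy, 6.6 kcal/mol with zero-point energy: a correction of +0.7 kcal/mol. 1,460 reactions of the class are counted: their median correction is +0.8 kcal/mol, and four of five run from +0.2 kcal/mol to +1.2 kcal/mol. What to try on a further reaction of the class: add 0.8 kcal/mol, allow a margin of 0.6 kcal/mol; at least four cases in five stayed inside that. For this reaction the sum is 6.7 kcal/mol, the computed barrier 6.6 kcal/mol: a gap of 0.1 kcal/mol, inside the margin.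

How often such an estimate holds was counted on some computed cases of the class; for further cases it may hold less often.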